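Take the chloro member as drawn: `C[C:3](=[CH2:8])/[CH:7]=[CH:5]/Cl.O=[N+]([O-])[C:6]#[C:4]C(F)(F)F>>C[C:3]1=[CH:7][C@@H:5](Cl)[C:4](C(F)(F)F)=[C:6]([N+](=O)[O-])[CH2:8]1`. The diene `[CH2:8]=[C:3](C)/[CH:7]=[CH:5]/Cl` ends on one side in the methylene carbon C8 and on the other in C5, which bears the chlorine. C3, next to C8, bears a methyl group. The alkyne `O=[N+]([O-])[C:6]#[C:4]C(F)(F)F` has a nitro group on C6 and a trifluoromethyl group on C4. Two bonds form, C8-C6 and C5-C4, and a ring of six atoms closes.

What is changed? In the acetoxy member, `[CH2:8]=[C:3](C)/[CH:7]=[CH:5]/OC(C)=O`, an acetoxy group stands on C5 in place of the chlorine. The alkyne and the rest of the diene are unchanged. The varied group sits directly on an atom that gains a bond.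

What should that do to the barrier? From the structures one would expect the diene to give electrons and the alkyne to accept them, with the barrier set by how electron-rich the diene is at its ends. The forecaster reasoned that the acetoxy oxygen should still donate despite its acyl group. Chlorine was thought to be a weak donor at best, and the forecaster judged its inductive withdrawal substantial. The forecaster expected the acetoxy member to have the lower barrier, and it guessed the size of the gap as well.

Here the level is ωB97M-V/def2-TZVP//B3LYP-D3(BJ)/def2-SVP in the gas phase, energies are told in electronic energy and a barrier is measured from the separated molecules, save where something else is named. The blind forecast that the acetoxy member would have the lower barrier holds: the barrier in electronic energy above the separated molecules at ωB97M-V/def2-TZVP//B3LYP-D3(BJ)/def2-SVP in the gas phase for the chloro member, 10.4 kcal/mol, is higher than that for the acetoxy member, 6.7 kcal/mol. On the size of the gap, the blind forecast of 2.5 kcal/mol for the gap by which the acetoxy member would lie below the other, both barriers taken in electronic energy above the separated molecules at ωB97M-V/def2-TZVP//B3LYP-D3(BJ)/def2-SVP in the gas phase, came out 1.2 kcal/mol too small, which counts as a hit. Between the two members, the barrier in electronic energy above the separated molecules at ωB97M-V/def2-TZVP//B3LYP-D3(BJ)/def2-SVP in the gas phase of the chloro member lies 3.7 kcal/mol above that of the acetoxy member. A second pair of barriers belongs here: the barrier in electronic energy above the separated molecules at B3LYP-D3(BJ)/def2-SVP in the gas phase for the acetoxy member, 0.4 kcal/mol, is lower than that for the chloro member, 4.2 kcal/mol.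

What do the two transition states look like? The changed atom C5 is where the new bond C5-C4 forms. The optimised structures have C8-C6 at 2.24 Å and C5-C4 at 2.60 Å at the transition state of the acetoxy member, and C8-C6 at 2.17 Å and C5-C4 at 2.63 Å at the transition state of the chloro member. Bond orders are Wiberg bond orders in the IAO basis, at B3LYP-D3(BJ)/def2-SVP. Side by side, the two members are about the same in the C5-C4 distance, the share of its change in bond order that C8-C6 has made and the share of its change in bond order that C5-C4 has made, all at the transition state. As to the place on the path, the transition state is early in both members.

Where does the step end? The reaction energy in electronic energy between the separate, relaxed molecules of the two sides at ωB97M-V/def2-TZVP//B3LYP-D3(BJ)/def2-SVP in the gas phase for the acetoxy member, -85.4 kcal/mol, and that for the chloro member, -84.8 kcal/mol, are about the same.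

At the methylene end of the diene stands the other new bond, C8-C6. C8-C6 at the transition state of the acetoxy member, 2.24 Å, is longer than that bond at the transition state of the chloro member, 2.17 Å. Does that distance go along with the barrier in this pair? In this pair the lower barrier in electronic energy above the separated molecules at ωB97M-V/def2-TZVP//B3LYP-D3(BJ)/def2-SVP in the gas phase goes with the longer C8-C6 distance at the transition state.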